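What a forecaster could see here was limited to the structures, the bonds that change, the level, the medium and the question asked; no number of the calculation was in view. The reaction as drawn is `CCC(=O)C[N:6](C)C.C=C[CH2:5][F:4]>>C=C[CH2:5][N+:6](C)(C)CC(=O)CC.[F-:4]`. As drawn, from left to right, this step is a Menshutkin reaction (an amine with an alkyl halide). Partner A is `CCC(=O)C[N:6](C)C`, which bears N6, and partner B is `C=C[CH2:5][F:4]`, which bears F4 and C5. Read from the drawing, N6 is a tertiary nitrogen with two methyl groups and a methylene, and that methylene is joined to the ketone carbonyl. C5 is a methylene that stands between a vinyl group and F4. N6-C5 forms and C5-F4 breaks in the same step, and the products are a cation carrying N6 and a free fluoride ion.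

The forecaster reasoned that the carbonyl would weaken the nitrogen through the methylene. It reasoned that the vinyl group would lower the barrier by conjugating with C5. The forecaster judged fluoride a reluctant leaving group with a short, strong bond to carbon. The forecaster argued that the nucleophile would need to push the displacement well along before the carbon could let go. The forecaster concluded that the barrier would carry the cost of that leaving group, and that the vinyl group and the medium would moderate it. The forecaster expected a late transition state, with C5-F4 long and N6-C5 already short for a forming bond.

Among the frontier orbitals, the calculation places the HOMO of partner A at -5.7 eV at B3LYP-D3(BJ)/ma-def2-SVP (with p functions on hydrogen) and the LUMO of partner B at -0.7 eV at B3LYP-D3(BJ)/ma-def2-SVP (with p functions on hydrogen). The gap from the HOMO of partner B to the LUMO of partner A at B3LYP-D3(BJ)/ma-def2-SVP (with p functions on hydrogen), 6.9 eV, is larger than the gap from the HOMO of partner A to the LUMO of partner B at B3LYP-D3(BJ)/ma-def2-SVP (with p functions on hydrogen), 5.0 eV. The path has a single stage.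

Geometry at the saddle point comes next. The breaking bond shows C5-F4 at 1.43 Å at the reactant end of the path and C5-F4 at 1.98 Å at the transition state. The forecast of 1.98 Å for C5-F4 was exactly right, which counts as a hit. For the forming bond, the optimised structures have N6-C5 at 1.54 Å at the product end of the path and N6-C5 at 2.16 Å at the transition state. The forecast of 2.02 Å for N6-C5 was 0.14 Å too short, which counts as a hit. The three reacting atoms are arranged with an angle N6-C5-F4 of 165° at the transition state.

With the geometry in hand, the question turns to energy. For the energies of this step, unless something else is named, an energy here is an electronic energy at ωB97M-V/def2-TZVP on geometries from B3LYP-D3(BJ)/ma-def2-SVP (with p functions on hydrogen) in a conductor-like polarizable continuum model of acetonitrile, and a barrier is counted from the complex of the two partners; the geometries were optimised in that medium too. The step as a whole comes to a -1.5 kcal/mol reaction energy in electronic energy between the minima at the two ends of the path at ωB97M-V/def2-TZVP//B3LYP-D3(BJ)/ma-def2-SVP (with p functions on hydrogen) in a conductor-like polarizable continuum model of acetonitrile. The climb to the saddle point comes out as a barrier in electronic energy above the complex of the two partners at ωB97M-V/def2-TZVP//B3LYP-D3(BJ)/ma-def2-SVP (with p functions on hydrogen) in a conductor-like polarizable continuum model of acetonitrile that comes to 25.6 kcal/mol. The blind forecast of 31.0 kcal/mol for the barrier in electronic energy above the complex of the two partners at ωB97M-V/def2-TZVP//B3LYP-D3(BJ)/ma-def2-SVP (with p functions on hydrogen) in a conductor-like polarizable continuum model of acetonitrile was 5.4 kcal/mol too high.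

What remains is the electronic character of that saddle point. For the quantities that follow, by bond order is meant the Wiberg bond order in the IAO basis, by charge the IAO charge, at B3LYP-D3(BJ)/ma-def2-SVP (with p functions on hydrogen). The nitrogen end has a charge of -0.24 e on N6 at the reactant end of the path and a charge of -0.11 e on N6 at the transition state. The central carbon has a charge of 0.05 e on C5 at the reactant end of the path and a charge of -0.02 e on C5 at the transition state. The departing fluorine has a charge of -0.39 e on F4 at the reactant end of the path and a charge of -0.74 e on F4 at the transition state. Between the partners, partner A has given up 0.32 e of charge at the transition state, and partner B has taken up 0.32 e of charge at the transition state.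

How far have the two bonds come? The saddle point has an N6-C5 bond order of 0.36 at the transition state and a C5-F4 bond order of 0.31. N6-C5 has made 39% of its change in bond order, and C5-F4 has made 64% of its change in bond order. The two forming and breaking bonds have made 52% of their change in bond order on average. As to where the saddle point lies on the path, the blind forecast that the transition state would be late does not hold: the saddle point is central.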